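Start with the drawing, and with the groups that sit on or next to the reacting atoms: `CC[CH:4]=[N+:3]=[N-:8].CS[CH:9]=[CH2:1]>>CC[C@@H:4]1[N:3]=[N:8][C@@H:9](SC)[CH2:1]1`. The step drawn here, read from left to right, is a 1,3-dipolar cycloaddition of a diazo compound to an alkene. What do you see on the left? The diazo compound is a chain of three atoms: C4, N3 and N8. C4 carries one hydrogen and an ethyl group, and a double bond joins it to N3. N3 bears the formal positive charge and has a second double bond, to the terminal N8, which bears the formal negative charge. And the alkene? Its two carbons are C9 and C1. C9 carries one hydrogen and a methylthio group, attached through sulfur, while C1 is a methylene end with two hydrogens.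

Which atoms become bonded? Read the labels across the arrow. C4 of the diazo compound bonds to C1, the methylene end, and N8 bonds to C9, the carbon that bears sulfur. Two bonds form in this step: C4-C1 and N8-C9. What becomes of the double bonds? C4-N3 drops to a single bond, and C1-C9 drops to a single bond. The double bond drawn between N3 and N8 appears on both sides of the arrow. What is new on the right? You now have a five-membered ring of C4, N3, N8, C9 and C1, with no formal charges left. C4 bears the ethyl group and C9 the methylthio group, each with its hydrogen, and both carbons are stereocentres drawn with a defined configuration. Barriers from the separated molecules, in electronic energy, in the gas phase, on geometries optimised at B3LYP-D3(BJ)/def2-SVP. -1.2 kcal/mol: by so much this step's barrier moves from M06-2X/def2-TZVP, 14.0 kcal/mol, to ωB97M-V/def2-TZVP, 12.8 kcal/mol. For that change the class's median is -1.5 kcal/mol over 633 steps computed alike; eight of ten lie between -2.0 kcal/mol and -0.9 kcal/mol; this step lies inside that span. A next step of this class computed alike: its barrier at M06-2X/def2-TZVP plus the class's median, give or take 0.6 kcal/mol, is what to expect at ωB97M-V/def2-TZVP: it held in eight of ten or more of these steps. On this step itself 14.0 kcal/mol with the median added gives 12.5 kcal/mol, 0.3 kcal/mol from the 12.8 kcal/mol at ωB97M-V/def2-TZVP: within that allowance.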